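Structure first: `c1ccc(C[C@H]2C[C@H:1]3[N:2]=[N:6][C@@H:5]2[CH:7]=[N:8]3)cc1>>c1ccc(C[C@H]2C[CH:1]=[N:8][CH:7]=[CH:5]2)cc1.[N:6]#[N:2]`. C1 and C5 are the bridgeheads of the cage, and three two-atom bridges join them. C1 carries N2 of the azo bridge, N8 of the imine bridge and a ring methylene. C5 carries N6 of the azo bridge, C7 of the imine bridge and the ring carbon that bears the benzyl group. So the benzyl group stands one carbon away from C5, on the saturated bridge, and no substituent sits directly on a reacting atom.

Two bonds break: C5-N6 and N2-C1. The azo unit leaves as dinitrogen, and N6-N2 rises to a triple bond. In the ring left behind, C1-N8 rises to a double bond, C5-C7 rises to a double bond, and N8-C7 drops to a single bond. The product ring has six atoms.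

The step drawn here, read from left to right, is a retro-Diels-Alder loss of dinitrogen from the bridged adduct of an azine and an alkene or allene.

The forecaster reasoned that the strong triple bond of dinitrogen would make this loss very favourable. It reasoned that opening the bicyclic cage would add to the driving force. For the climb, the forecaster pictured both carbon-nitrogen bonds stretching in one concerted path as the new pi bonds develop at C1 and C5. The forecaster judged the benzyl group a spectator. The forecaster argued that the product ring would get no aromatic stabilisation, so the barrier should stand above those of extrusions that lead to aromatic products. The barrier should still stay below that of a stepwise homolysis of a single bond.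

Now for the energies. The setting, unless another is named: electronic energy, ωB97M-V/def2-TZVP//B3LYP-D3(BJ)/def2-SVP, the gas phase, with a barrier measured from the reactant at its lowest located minimum.

The calculation finds a 12.0 kcal/mol barrier at ωB97M-V/def2-TZVP//B3LYP-D3(BJ)/def2-SVP in the gas phase, in electronic energy, above the reactant at its lowest located minimum. The blind forecast of 33.0 kcal/mol for the barrier in electronic energy above the reactant at its lowest located minimum at ωB97M-V/def2-TZVP//B3LYP-D3(BJ)/def2-SVP in the gas phase turned out 21.0 kcal/mol too high.

Zero-point energy comes in next, with a 10.0 kcal/mol barrier at ωB97M-V/def2-TZVP//B3LYP-D3(BJ)/def2-SVP in the gas phase, in electronic energy with zero-point energy, above the reactant at its lowest located minimum. Enthalpy brings a 10.2 kcal/mol barrier at ωB97M-V/def2-TZVP//B3LYP-D3(BJ)/def2-SVP in the gas phase, in enthalpy, above the reactant at its lowest located minimum.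

The free energy of activation is the free-energy gap between the saddle point and the reactant, the quantity a rate constant depends on.

Harmonic treatment of the vibrations yields a 9.6 kcal/mol barrier at ωB97M-V/def2-TZVP//B3LYP-D3(BJ)/def2-SVP in the gas phase, in free energy (harmonic, 1 atm), above the reactant at its lowest located minimum. Switching the standard state yields a 9.6 kcal/mol barrier at ωB97M-V/def2-TZVP//B3LYP-D3(BJ)/def2-SVP in the gas phase, in free energy (harmonic, 1 M), above the reactant at its lowest located minimum. Treating the low modes after Grimme leaves a 9.7 kcal/mol barrier at ωB97M-V/def2-TZVP//B3LYP-D3(BJ)/def2-SVP in the gas phase, in free energy (low modes after Grimme, 1 atm), above the reactant at its lowest located minimum. Switching the standard state once more leaves a 9.7 kcal/mol barrier at ωB97M-V/def2-TZVP//B3LYP-D3(BJ)/def2-SVP in the gas phase, in free energy (low modes after Grimme, 1 M), above the reactant at its lowest located minimum.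

Where the step leads. The path ends on a reaction energy of -33.8 kcal/mol at ωB97M-V/def2-TZVP//B3LYP-D3(BJ)/def2-SVP in the gas phase, in electronic energy, between the minima at the two ends of the path. The calculation also has a reaction energy of -31.5 kcal/mol at B3LYP-D3(BJ)/def2-SVP in the gas phase, in electronic energy, between the minima at the two ends of the path. Next comes a reaction energy of -32.6 kcal/mol at ωB97M-V/def2-TZVP//B3LYP-D3(BJ)/def2-SVP in the gas phase, in electronic energy, between the separate, relaxed molecules of the two sides. The blind forecast of -45.0 kcal/mol for the reaction energy in electronic energy between the separate, relaxed molecules of the two sides at ωB97M-V/def2-TZVP//B3LYP-D3(BJ)/def2-SVP in the gas phase turned out 12.4 kcal/mol too low.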